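Note to self, reading the groups on the reacting atoms off the drawing, with the whole step in view: `COc1cccc([C:9]2=[CH:5][CH2:4][C:3](=[O:2])[C@H:7]2C)c1>>COc1cccc(/[C:9]([CH:5]=[CH2:4])=[CH:7]\C)c1.[C-:3]#[O+:2]`. The step drawn here, read from left to right, is a cheletropic loss of carbon monoxide from a cyclic ketone to a diene. The reactant is a cyclopentenone, a five-membered ring whose atoms run C3, C4, C5, C9, C7 and back to C3. C3 is the carbonyl carbon and carries O2. Its two ring neighbours are different carbons: C4 is a plain methylene carbon with two hydrogens, and C7 is a stereocentre with a methyl group and one hydrogen. The ring double bond lies between C5 and C9, one atom removed from the carbonyl carbon on each side. C5 has one hydrogen. C9 has none and carries the aryl group, a benzene ring with a methoxy group meta to the point of attachment. Two ring bonds break, C4-C3 and C7-C3, and both are bonds to the carbonyl carbon. C3 leaves with O2 as carbon monoxide; C3-O2, drawn as a double bond in the ketone, is drawn as a triple bond in that small molecule, with a formal minus charge on C3 and a formal plus charge on O2. In the same step C5-C9 drops to a single bond, while C4-C5 and C9-C7 each rise to a double bond. New in the organic product is an open-chain diene: C4 is now a terminal methylene end, the aryl group stands on the inner carbon C9, and C7 is now an alkene carbon bearing the methyl group and one hydrogen. Barriers from the reactant at its lowest located minimum, in electronic energy, in the gas phase, on geometries optimised at B3LYP-D3(BJ)/def2-SVP. This step's barrier is 54.8 kcal/mol at B3LYP/def2-SVP and 53.6 kcal/mol at B3LYP-D3(BJ)/def2-SVP: it moves by -1.2 kcal/mol. In its class, 378 steps computed alike, the same change comes to -1.1 kcal/mol in the median and to between -1.8 kcal/mol and -0.6 kcal/mol in eight of ten: this step lies inside that span. What to allow for on a next step of this class computed alike: 0.7 kcal/mol around the barrier at B3LYP/def2-SVP with the class's median added, as in eight of ten or more of these steps. For this step the sum is 53.7 kcal/mol and the barrier at B3LYP-D3(BJ)/def2-SVP 53.6 kcal/mol: 0.1 kcal/mol apart, within the allowance.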